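What could the forecaster see, and what stayed hidden from it? It saw the structures, the bonds that change, the level and the medium, and it saw no number of the calculation. The step is drawn as `COC(=O)[C:2](C)=[N+:7]=[N-:9].COC(=O)CC[C:1]#[CH:4]>>COC(=O)CC[C:1]1=[CH:4][C@:2](C)(C(=O)OC)[N:7]=[N:9]1`. As drawn, from left to right, this step is a 1,3-dipolar cycloaddition of a diazo compound to an alkyne. Partner A is `COC(=O)[C:2](C)=[N+:7]=[N-:9]`, which bears C2, N7 and N9, and partner B is `[CH:4]#[C:1]CCC(=O)OC`, which bears C1 and C4. C2 carries a methyl group and an ester group and is joined to N7, which is joined in turn to the terminal N9. C1 and C4 share the triple bond. C4 bears a hydrogen, and C1 bears a chain of two methylenes that ends in a second ester group. Two bonds form, C2-C4 and N9-C1, and the drawn product holds a ring of five atoms: C1, C4, C2, N7 and N9.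

How hard should this step be? The forecaster reasoned that the ester group on C2 would pull electron density from the diazo carbon and make the diazo compound less reactive. It argued that the alkyne would be essentially unactivated, since its ester group would exert a weak pull across two methylenes. The forecaster judged that ordering the two partners into a cyclic transition state would add an entropic cost to the barrier. What should the new bonds look like at the saddle point? The forecaster expected the nucleophilic diazo carbon to drive C2-C4 further along than N9-C1. It reasoned that the triple bond would be partly converted to a double bond and that both new bonds would remain long, so the transition state should be central.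

Three things have to be settled, then: how high the barrier is, how long the new bonds are at the saddle point, and where on the path that point lies. Does anything stand between the two ends of the path? The path has a single stage.

Before any height can be read, its terms must be fixed: unless something else is named, an energy here is a free energy (low modes after Grimme, 1 M) at ωB97M-V/def2-TZVP on geometries from B3LYP-D3(BJ)/def2-SVP in the gas phase and a barrier is counted from the complex of the two partners. Which partner pays for the deformation? The electronic distortion energy of partner B at B3LYP-D3(BJ)/def2-SVP in the gas phase, 12.1 kcal/mol, is smaller than that of partner A, 21.2 kcal/mol. And what does the whole step deliver? The step as a whole comes to a -35.9 kcal/mol reaction energy at ωB97M-V/def2-TZVP//B3LYP-D3(BJ)/def2-SVP in the gas phase, in free energy (low modes after Grimme, 1 M), between the minima at the two ends of the path.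

What is the free-energy barrier itself, and how far does it depend on the method? Keeping the structures of the saddle point and of the minima on both sides as B3LYP-D3(BJ)/def2-SVP gave them, the barrier in free energy (low modes after Grimme, 1 M) above the complex of the two partners in the gas phase is 24.9 kcal/mol at B3LYP-D3(BJ)/def2-SVP, 26.1 kcal/mol at B3LYP/6-31G(d), 28.2 kcal/mol at ωB97X-D/6-311+G(d,p), 27.6 kcal/mol at ωB97X-D/def2-SVP and 26.7 kcal/mol at ωB97M-V/def2-TZVP. The blind forecast of 27.0 kcal/mol for the barrier in free energy (low modes after Grimme, 1 M) above the complex of the two partners at ωB97M-V/def2-TZVP//B3LYP-D3(BJ)/def2-SVP in the gas phase lies 0.3 kcal/mol over the calculated value and counts as a hit.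

Next come the new bonds, each beside its value in the product. The calculation has C2-C4 at 1.50 Å at the product end of the path and C2-C4 at 2.21 Å at the transition state. The forecast of 2.22 Å for C2-C4 is 0.01 Å longer than the calculated value and counts as a hit. For the second new bond, the optimised structures show N9-C1 at 1.44 Å at the product end of the path and N9-C1 at 2.28 Å at the transition state. The forecast of 2.55 Å for N9-C1 is 0.27 Å longer than the calculated value.

Lengths alone leave open how far the bonding has come, and that needs a definition too: the charges are IAO charges and the bond orders are of Wiberg's kind, in the IAO basis, at B3LYP-D3(BJ)/def2-SVP. The bond order of C2-C4 at the transition state, 0.30, and that of N9-C1, 0.27, are about the same. C2-C4 stands at 30% of its change in bond order at the transition state, and N9-C1 stands at 25% of its change in bond order. The two forming bonds have made 28% of their change in bond order on average, with a synchronicity of 0.91 at the transition state. What of the bonds already present in the partners? The saddle point has a C2-N7 bond order of 1.24 at the transition state, a C4-C1 bond order of 2.53 and an N7-N9 bond order of 2.29. Has charge moved between the partners by then? Partner A has given up 0.06 e of charge at the transition state, and partner B has taken up 0.06 e of charge at the transition state. As to the place of the saddle point along the path, the blind forecast that the transition state would be central does not hold: this is an early transition state.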